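Reading this as someone who makes such compounds, I start with what hangs on each reacting atom. The azide is `C=C[N:1]=[N+:3]=[N-:2]`. Its N1 carries a vinyl group, N3 is the middle nitrogen of the chain, and N2 is the open end with nothing else on it. The alkyne is `Fc1cccc([C:8]#[CH:6])c1`. Its C8 carries the benzene ring, which has a fluorine meta to the alkyne, and C6 is the terminal carbon with its one hydrogen. The groups of any size stand on N1 and C8; N2 and C6 carry none.

Put the two side by side and the step reads `C=C[N:1]=[N+:3]=[N-:2].Fc1cccc([C:8]#[CH:6])c1>>C=C[n:1]1[n:3][n:2][cH:6][c:8]1-c1cccc(F)c1`.

As drawn, from left to right, this step is a 1,3-dipolar cycloaddition of an azide to an alkyne.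

Two bonds form, N1-C8 and N2-C6. C8-C6 is drawn as a triple bond in the alkyne, and N3-N2 is part of the azide chain. The drawn product has a ring of five atoms, three of them nitrogen. In it, the vinyl group on N1 and the aryl ring on C8 stand on neighbouring atoms, and C6 still has its hydrogen, now next to N2.

Two conventions hold for all that comes: unless something else is named, barriers are counted from the complex of the two partners and given in electronic energy, in the gas phase, at B3LYP-D3(BJ)/def2-SVP. Also, by bond order is meant the Wiberg bond order in the IAO basis.

The path runs in one stage.

Where on the path does the transition state lie? The transition state lies at 29% of the stretch of the path in which the bonds change. At that spot, keep an eye on the two new bonds: N1-C8, between the nitrogen with the vinyl group and the carbon with the aryl ring, and N2-C6, between the open nitrogen end and the terminal carbon. The point at 29% of the stretch of the path in which the bonds change has an electronic energy at B3LYP-D3(BJ)/def2-SVP in the gas phase of 19.2 kcal/mol above the complex of the two partners, with 2.27 Å for N1-C8 (bond order 0.23), 2.10 Å for N2-C6 (0.34).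

How high is the climb? The calculation puts it at a barrier of 19.2 kcal/mol in electronic energy above the complex of the two partners at B3LYP-D3(BJ)/def2-SVP in the gas phase. Beside it stands a barrier of 24.4 kcal/mol in electronic energy above the complex of the two partners at ωB97M-V/def2-TZVP//B3LYP-D3(BJ)/def2-SVP in the gas phase.

How far have the bonds come at the transition state? Judged by how far the bond changes have come at the transition state, 22% on average (under 40% early, over 60% late), the transition state is early; the per cent of the stretch says where it lies on the way, which is another measure.

N3 stands between N1 and N2, and C8 is bonded to C6 on the other side of the ring. Back to N1-C8 and N2-C6. The point at 77% of the stretch of the path in which the bonds change has an electronic energy at B3LYP-D3(BJ)/def2-SVP in the gas phase of 22.0 kcal/mol below the complex of the two partners, with 1.79 Å for N1-C8 (bond order 0.84), 1.47 Å for N2-C6 (1.13).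

The path goes on beyond the point at 77% of that stretch: the energy there is still 42.5 kcal/mol above the minimum at the product end of the path. The calculation gives a reaction energy of -64.5 kcal/mol in electronic energy between the minima at the two ends of the path at B3LYP-D3(BJ)/def2-SVP in the gas phase.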